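At the reactant end of the path, before any bond has started to change, there are still two separate molecules, and the reaction as drawn is `Clc1ccc([N:9]=[N+:1]=[N-:7])cc1.NC(=O)[CH:6]=[CH2:2]>>NC(=O)[C@@H:6]1[N:9](c2ccc(Cl)cc2)[N:1]=[N:7][CH2:2]1`.

The step drawn here, read from left to right, is a 1,3-dipolar cycloaddition of an azide to an alkene.

What are the two molecules? The azide is `[N-:7]=[N+:1]=[N:9]c1ccc(Cl)cc1`, an aryl azide. Three nitrogens in a row, N9, N1 and N7, are attached to a benzene ring through N9, and the ring carries a chlorine at the carbon para to that attachment. As drawn, N1 has a formal positive charge and N7 a formal negative charge, and N9-N1 and N7-N1 are both double bonds. The alkene is `[CH2:2]=[CH:6]C(N)=O`, acrylamide, and its carbon-carbon double bond is C6-C2.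

What sits at the reacting atoms? On the azide side, N9 bears the chlorophenyl ring, N1 bears only its two nitrogen neighbours, and N7 is the terminal atom of the row. On the alkene side, C6 bears one hydrogen and the carboxamide group, whose carbonyl carbon is bonded directly to C6. C2 is a methylene end with two hydrogens and no other group.

Which bonds are new? Two bonds form, and they link the ends of the azide row to the two alkene carbons. N9-C6 is a new bond, joining the nitrogen that bears the ring to the carbon that bears the carboxamide group. N7-C2 is a new bond, joining the terminal nitrogen to the methylene end.

What becomes of the bonds already there? N9-N1 drops to a single bond, and C6-C2 drops to a single bond. N7-N1 is drawn double on both sides of the arrow. Every atom of both reactants is still present on the right, and the formal charges of the azide are absent there.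

What stands at the far end of the path? The product is `NC(=O)[C@H:6]1[CH2:2][N:7]=[N:1][N:9]1c1ccc(Cl)cc1`, a single molecule with a ring of five atoms: C6, N9, N1, N7 and C2, three nitrogens and two carbons. N9 keeps the chlorophenyl ring, C6 keeps its hydrogen and the carboxamide group and is drawn as a stereocentre, and C2 is now a methylene group of the ring.

What lies between the two ends? At the saddle point the reacting atoms N9, N1, N7, C2 and C6 form a ring of five atoms, closed by the two forming bonds N9-C6 and N7-C2.

Counted from the complex of the two partners, the energies are electronic, at B3LYP-D3(BJ)/def2-SVP in the gas phase; how far a bond has come is measured by the share made of its change in Wiberg bond order from end to end of the path. The barrier comes to 16.4 kcal/mol, the reaction energy to -23.4 kcal/mol. The saddle point has N9-C6 at 2.15 Å (bond order 0.31) and N7-C2 at 2.08 Å (bond order 0.41). At the saddle point the two forming bonds have come 36% of their way on the mean; its class, 434 steps computed alike, has a median of 35%, with eight of ten from 26% to 39%: this step lies inside that span. Halved at the median of their reaction energies, -21.0 kcal/mol, these steps show a median of 34% at the saddle points of the more downhill half and of 37% in the other half: in this class the bonds have come less far at the saddle points of the more downhill steps; this step is of the more downhill half. Beside two other classes computed alike, from the most downhill on, each with its median reaction energy and the median of how far the bonds have come at its saddle points: 205 steps of the kind a 1,3-dipolar cycloaddition of a nitrile sulfide to an alkyne: -75.4 kcal/mol, 18%; this step's own class, 434 steps: -21.0 kcal/mol, 35%; 152 steps of the kind a [1,5]-sigmatropic shift of a silyl group around a cyclopentadiene ring: +1.4 kcal/mol, 51%. In this step's class the bonds have come within 9 points of the class's median in eight of ten or more of the steps: so much to allow for on a next step of the class; less far the more downhill that next step is.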